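What could the forecaster see, and what stayed hidden from it? It saw the structures, the bonds that change, the level, the medium and the question asked; no number of the calculation reached it. The step as drawn is `CC(=O)[CH:3]=[N+:7]=[N-:2].COC(=O)C[C:4]#[CH:9]>>COC(=O)C[C:4]1=[CH:9][C@@H:3](C(C)=O)[N:7]=[N:2]1`. The step drawn here, read from left to right, is a 1,3-dipolar cycloaddition of a diazo compound to an alkyne. Partner A is `CC(=O)[CH:3]=[N+:7]=[N-:2]`, which bears N2, C3 and N7, and partner B is `[CH:9]#[C:4]CC(=O)OC`, which bears C4 and C9. Two bonds form, C3-C9 and N2-C4, and a ring of five atoms closes. C3 carries the acetyl group, C4 carries the methylene end that leads to the ester group, and C9 is the terminal alkyne carbon.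

Three things have to be known: how long the new contacts are at the transition state, how far the bonding has come there, and how high the climb is. The forecaster expected the N2-C4 contact to stay the longer of the two. It reasoned that the terminal nitrogen N2 would be a poorer partner for the substituted carbon C4. The forecaster reasoned that a step trading pi bonds for two new sigma bonds should release considerable energy. Both forming distances should then stay long, which would place the transition state early. The forecaster judged that neither partner is strongly activated, and that the acetyl group leaves the dipole a weaker donor. The forecaster inferred a barrier above the complex of the two partners from that.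

What do the contacts measure? The optimised structure has a C3-C9 distance of 2.19 Å at the transition state, and the forecast of 2.28 Å for C3-C9 proved 0.09 Å too long, which counts as a hit. At the nitrogen end the structure shows an N2-C4 distance of 2.27 Å, and the forecast of 2.60 Å for N2-C4 proved 0.33 Å too long. What scale do the finished bonds supply? The path ends with a C3-C9 distance of 1.49 Å at the product end of the path and an N2-C4 distance of 1.43 Å.

A distance is an indirect gauge of bonding, so the next thing to ask for is a bond order. Charges are IAO charges and bond orders are Wiberg bond orders in the IAO basis, at B3LYP-D3(BJ)/def2-SVP. The new bonds stand at a bond order of 0.33 for C3-C9 at the transition state and a bond order of 0.28 for N2-C4. What of the bonds that give up order? The saddle point has a bond order of 1.26 for C3-N7, a bond order of 2.53 for C9-C4 and a bond order of 2.27 for N7-N2. How far is that along the way? C3-C9 has made 32% of its change in bond order, and N2-C4 has made 25% of its change in bond order. On average the two forming bonds stand at 29% of their change in bond order. The blind forecast that the transition state would be early holds: the transition state is early. How many stages does the path have? The path runs in one stage.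

Does charge pass between the partners at this point? Partner A has given up 0.05 e of charge at the transition state, and partner B has taken up 0.05 e of charge at the transition state. Which pair of frontier orbitals lies closer? The gap from the HOMO of partner B to the LUMO of partner A at B3LYP-D3(BJ)/def2-SVP, 5.3 eV, is smaller than the gap from the HOMO of partner A to the LUMO of partner B at B3LYP-D3(BJ)/def2-SVP, 6.9 eV.

That leaves the energy, and a sceptic wants its terms defined first. Energies are given in electronic energy at B3LYP-D3(BJ)/def2-TZVP//B3LYP-D3(BJ)/def2-SVP in the gas phase and a barrier is counted from the complex of the two partners, unless something else is named. What does the whole step deliver? Its two ends are separated by a -37.0 kcal/mol reaction energy in electronic energy between the minima at the two ends of the path at B3LYP-D3(BJ)/def2-TZVP//B3LYP-D3(BJ)/def2-SVP in the gas phase. What does reaching the saddle point cost, and what pays for it? The 21.6 kcal/mol of electronic energy to distort partner A, the 9.4 kcal/mol of electronic energy to distort partner B and the electronic interaction energy of -19.8 kcal/mol between them add up to the barrier of 11.2 kcal/mol in electronic energy above the separated molecules at B3LYP-D3(BJ)/def2-SVP in the gas phase. One height remains to be asked for, the one measured from the complex. The step faces a barrier that comes to 21.8 kcal/mol in electronic energy above the complex of the two partners at B3LYP-D3(BJ)/def2-TZVP//B3LYP-D3(BJ)/def2-SVP in the gas phase. The blind forecast of 17.5 kcal/mol for the barrier in electronic energy above the complex of the two partners at B3LYP-D3(BJ)/def2-TZVP//B3LYP-D3(BJ)/def2-SVP in the gas phase proved 4.3 kcal/mol too low. On the same geometries the more reliable ωB97M-V/def2-TZVP gives this step a barrier of 22.3 kcal/mol above the complex of the two partners and a reaction energy of -45.3 kcal/mol.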